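In `Cc1ccc(C(=O)[N:6]=[S@@:5](C)[CH2:9][CH3:4])cc1>>[CH2:4]=[CH2:9].Cc1ccc(C(=O)[NH:6][S:5]C)cc1`, with H4-N6 to be made and H4-C4 and C9-S5 to be broken, what happens at the reacting atoms, and what barrier does the step carry? The step drawn here, read from left to right, is a syn elimination of a sulfilimine over five centres, the nitrogen taking the beta hydrogen, giving an alkene and a sulfenamide. The reactant `[CH3:4][CH2:9][S@:5](C)=[N:6]C(=O)c1ccc(C)cc1` is built around S5, a stereocentre as drawn, which bears a methyl group, an ethyl group attached through C9, and a double bond to N6. C9 is the methylene carbon of that ethyl group, and C4 is its terminal methyl carbon, which holds H4. N6 carries no hydrogen in the reactant; it is bonded to the carbonyl carbon of a benzoyl group with a methyl group para on the ring. H4 passes from C4 to N6 and C9 separates from S5. The two carbons leave as the alkene `[CH2:4]=[CH2:9]`, in which C4-C9 rises to a double bond. In the sulfenamide `C[S:5][NH:6]C(=O)c1ccc(C)cc1`, S5 now has only its methyl group and a single bond to N6, and N6 bears the former H4 as a new substituent. Both barriers are electronic energies in the gas phase, counted from the reactant at its lowest located minimum, on geometries from B3LYP-D3(BJ)/def2-SVP. Between B3LYP-D3(BJ)/def2-SVP and ωB97M-V/def2-TZVP this step's barrier moves by +10.8 kcal/mol: from 24.7 kcal/mol to 35.5 kcal/mol. Of its class 95 steps are computed alike: for them that move has a median of +11.3 kcal/mol, and eight of ten lie between +9.9 kcal/mol and +12.2 kcal/mol: this step lies inside that span. The barrier at ωB97M-V/def2-TZVP of a next step computed alike is estimated by its barrier at B3LYP-D3(BJ)/def2-SVP with the class's median added, give or take 1.4 kcal/mol: eight of ten or more of the counted steps lay inside. This step's own barriers, 24.7 kcal/mol at B3LYP-D3(BJ)/def2-SVP and 35.5 kcal/mol at ωB97M-V/def2-TZVP, differ by 10.8 kcal/mol; after the median is added the sum, 36.0 kcal/mol, stands 0.5 kcal/mol away, within the allowance. This step is itself among the 95 steps counted.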